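Let us start at the alkene, `[CH2:6]=[C:3](C)Br`. C3 carries a bromine and a methyl group, and its partner in the double bond, C6, is a methylene end. Now the peracid, `CC(C)[C:4](=[O:8])[O:10][OH:5]`. O5 carries H5 and is bonded to O10; O10 is attached to C4, which also holds O8 and an isopropyl group.

Written out, the step is `C[C:3](Br)=[CH2:6].CC(C)[C:4](=[O:8])[O:10][OH:5]>>C[C@:3]1(Br)[CH2:6][O:5]1.CC(C)[C:4]([OH:8])=[O:10]`. C6-O5, C3-O5 and H5-O8 form, while O5-H5 and O5-O10 break. O5 ends up bonded to both C3 and C6, so a three-membered ring closes in the product, and H5 ends up on O8.

The step drawn here, read from left to right, is an epoxidation of an alkene by a peracid (the Prilezhaev reaction).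

We locate the saddle point and the minima on both sides by optimising at B3LYP-D3(BJ)/def2-SVP; each other level here is a single point on those geometries. How high is this saddle point at each level? Which way does each level move the number, and by how much? Before we write anything on the board, energies are given in electronic energy at B3LYP-D3(BJ)/def2-SVP in the gas phase and a barrier is counted from the separated molecules, unless something else is named.

We begin by changing the basis set alone. With B3LYP-D3(BJ)/def2-SVP as the reference, B3LYP-D3(BJ)/6-31G(d)//B3LYP-D3(BJ)/def2-SVP moves the barrier, counted from the separated molecules, by no more than 0.9 kcal/mol, in electronic energy in the gas phase: the two values count as about the same. Now a second basis set goes on the board. With B3LYP-D3(BJ)/def2-SVP as the reference, B3LYP-D3(BJ)/def2-TZVP//B3LYP-D3(BJ)/def2-SVP gives a barrier, counted from the separated molecules, that is 1.6 kcal/mol higher, in electronic energy in the gas phase.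

We keep that basis set from here on and change the method's name. With B3LYP-D3(BJ)/def2-SVP as the reference, PBE0-D3(BJ)/def2-TZVP//B3LYP-D3(BJ)/def2-SVP gives a barrier, counted from the separated molecules, that is 4.9 kcal/mol higher, in electronic energy in the gas phase. One level remains on our list. With B3LYP-D3(BJ)/def2-SVP as the reference, ωB97X-D/def2-TZVP//B3LYP-D3(BJ)/def2-SVP gives a barrier, counted from the separated molecules, that is 12.1 kcal/mol higher, in electronic energy in the gas phase.

Those are the shifts; what do the barriers themselves come to, in the same order? In the calculation, level after level on the same structures (the saddle point and the minima on both sides, from B3LYP-D3(BJ)/def2-SVP), the barrier in electronic energy above the separated molecules in the gas phase reads 14.7 kcal/mol at B3LYP-D3(BJ)/def2-SVP, 13.8 kcal/mol at B3LYP-D3(BJ)/6-31G(d), 16.3 kcal/mol at B3LYP-D3(BJ)/def2-TZVP, 19.6 kcal/mol at PBE0-D3(BJ)/def2-TZVP and 26.8 kcal/mol at ωB97X-D/def2-TZVP.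

And how do the two sides of the step stand against each other? The optimised structures give a reaction energy that comes to -48.2 kcal/mol between the separate, relaxed molecules of the two sides, in electronic energy at B3LYP-D3(BJ)/def2-SVP in the gas phase. Beside it we write a reaction energy that comes to -46.6 kcal/mol between the separate, relaxed molecules of the two sides, in electronic energy at B3LYP-D3(BJ)/6-31G(d)//B3LYP-D3(BJ)/def2-SVP in the gas phase. Next comes a reaction energy that comes to -45.2 kcal/mol between the separate, relaxed molecules of the two sides, in electronic energy at B3LYP-D3(BJ)/def2-TZVP//B3LYP-D3(BJ)/def2-SVP in the gas phase. The board then takes a reaction energy that comes to -50.2 kcal/mol between the separate, relaxed molecules of the two sides, in electronic energy at PBE0-D3(BJ)/def2-TZVP//B3LYP-D3(BJ)/def2-SVP in the gas phase. The list closes with a reaction energy that comes to -50.3 kcal/mol between the separate, relaxed molecules of the two sides, in electronic energy at ωB97X-D/def2-TZVP//B3LYP-D3(BJ)/def2-SVP in the gas phase.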